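`C=[CH:4][O:1][C:2](=C)[NH:5]C`

Both reactions share one skeleton and one set of changing bonds. In each reactant a vinyl group hangs by C4 on O1, O1 is bonded to C2, and C2 carries a terminal methylene group and the nitrogen N5 with its methyl group. In each product pair the vinyl carbon C4 sits on N5, and C2 and O1 belong to the ketene `C=[C:2]=[O:1]`. N5-C4 forms, C4-O1 breaks and N5-C2 breaks, and the reacting atoms form a ring of four atoms at the saddle point. The labelled equation of the hydrogen member is `C=[CH:4][O:1][C:2](=C)[NH:5]C>>C=[CH:4][NH:5]C.C=[C:2]=[O:1]`.

The one change is the group on N5: hydrogen in `C=COC(=C)NC`, hydroxy in `C=COC(=C)N(C)O`. It stands directly on an atom that takes part in one forming and one breaking bond. What does this do to the barrier, and what to the four-membered ring at the saddle point?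

For what comes next, energies are given in electronic energy at B3LYP-D3/TZVP in the gas phase, unless something else is named, and a barrier is counted from the reactant as the data set optimised it on its own. The energies are the RGD1 data set's own, at B3LYP-D3/TZVP; the set assigned each saddle point to its reaction with a trained classifier and reports no path followed from any of them at a DFT level; bond orders and charges are ours, at B3LYP-D3(BJ)/def2-SVP on the data set's geometries. In the calculation, from the hydrogen member to the hydroxy member the barrier in electronic energy at B3LYP-D3/TZVP in the gas phase (above the reactant as the data set optimised it on its own) goes down by 6.5 kcal/mol, from 53.3 kcal/mol to 46.8 kcal/mol.

Now the two saddle points, with one remark on conventions: the bond orders are of Wiberg's kind, in the IAO basis and the charges are IAO charges, at B3LYP-D3(BJ)/def2-SVP on the data set's geometries. The varied group stands on N5. The bond to ask about at once is the new one, N5-C4, and here N5-C4 at the transition state of the hydroxy member, 1.81 Å, is longer than that bond at the transition state of the hydrogen member, 1.76 Å. How does this bond compare with the breaking C4-O1 inside each structure? For one member, N5-C4 and C4-O1 are about equally far along at the transition state of the hydrogen member; for the other, C4-O1 and N5-C4 are about equally far along at the transition state of the hydroxy member. The other bond at nitrogen is N5-C2, which breaks. Within the hydrogen member, N5-C4 is further along than N5-C2 at the transition state of the hydrogen member, and at the transition state of the hydrogen member, C4-O1 is further along than N5-C2. Within the hydroxy member, at the transition state of the hydroxy member, N5-C2 is less advanced than N5-C4, and at the transition state of the hydroxy member, C4-O1 is further along than N5-C2.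

What charge does the substituted atom carry? By the computed charges, the charge on N5 at the transition state of the hydrogen member, -0.18 e, is more negative than that at the transition state of the hydroxy member, 0.11 e. Elsewhere in the ring, the two members are about the same in the C4-O1 distance, the N5-C2 distance, the charge on C4, the charge on O1 and the charge on C2, all at the transition state.

Where between the two sides does each saddle point stand? On this count the transition state of the hydrogen member is central, whereas the transition state of the hydroxy member is early. As for the two product sides, the reaction energy in electronic energy at B3LYP-D3/TZVP in the gas phase (between the molecules of the two sides, each as the data set optimised it on its own) for the hydrogen member, 5.5 kcal/mol, is higher than that for the hydroxy member, 2.9 kcal/mol.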